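Bonds to make and break in `N/[C:7](O)=[C:8](\N)[CH:9]=O>>N[C@@H:7](O)[C:8](N)=[C:9]=O`: C7-H9 has to form and C9-H9 has to break. In this step a carbon-hydrogen bond forms, a carbon-hydrogen bond breaks, a carbon-carbon single bond becomes a double bond and a carbon-carbon double bond becomes a single bond; the steps of its class, steps that start from one molecule, taken from a public data set and computed anew, all share this pattern of bonds between the same elements. Of a structure only the changing bonds, and which of them have an atom in common, decide on membership; 8 non-hydrogen atoms is the largest member's size. Reactant first: an open chain of three carbons. C7 is the enol carbon, with a hydroxyl group and an amino group on it, and it is double-bonded to C8. C8 bears a second amino group and is joined by a single bond to C9. C9 is an aldehyde carbon, with its double bond to oxygen and with H9 as the aldehyde hydrogen. H9 leaves C9 and lands on C7, the other end of the chain; C8 sits between the two and carries no hydrogen. At the saddle point the reacting atoms C7, C8, C9 and H9 form a ring of four atoms. C8-C9 rises to a double bond, and C7-C8 drops to a single bond. The product is an aminoketene: C9 now holds double bonds to C8 and to oxygen, and C7, a saturated stereocentre, bears the former H9 beside its hydroxyl and amino groups. Gas phase, electronic energies, barriers from the minimum at the reactant end of the path; the geometries come from B3LYP-D3(BJ)/def2-SVP. The barrier of this step: 59.7 kcal/mol at B3LYP/def2-SVP; 59.9 kcal/mol at B3LYP-D3(BJ)/def2-SVP; the move, +0.2 kcal/mol. Eight of ten of the 194 steps of its class computed alike show a move between -0.6 kcal/mol and +0.3 kcal/mol, with a median of -0.1 kcal/mol: this step lies inside that span. In the median the class hardly moves, by -0.1 kcal/mol: what matters is the allowance; for a next step computed alike expect the barrier at B3LYP-D3(BJ)/def2-SVP within 0.5 kcal/mol of its barrier at B3LYP/def2-SVP plus the class's median: in the class itself that held for eight of ten or more of the steps. Taken as it is, this step's barrier at B3LYP/def2-SVP misses the one at B3LYP-D3(BJ)/def2-SVP by 0.2 kcal/mol; the sum with the median, 59.6 kcal/mol, is 0.3 kcal/mol off, within the allowance; on this step the median added makes the miss larger, not smaller. The 194 steps counted include this step.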